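Let us put the step on the board: `COC(=O)C[N:6]=[N+:4]=[N-:2].C[N:7]=[C:5]=O>>COC(=O)C[n:6]1[n:4][n:2][n:7](C)[c:5]1=O`.

Two bonds have to form, N6-C5 and N2-N7, and no atom leaves. C5-N7 drops to a single bond, and so does N4-N6. The azide chain runs N6, N4, N2, with the methylene carbon of the ester side on N6, and the methyl group stands on N7. The product ring as drawn has five atoms: N6, N4, N2, N7 and C5.

As drawn, from left to right, this step is a 1,3-dipolar cycloaddition of an organic azide to an isocyanate.

Now our questions. How high is the saddle point that lies between these structures? And when somebody quotes the barrier, which number do they mean? What happens to that number when we change the kind of energy, the method or the medium? Here is our convention for the board: unless the sentence names something else, read every energy as electronic energy at ωB97M-V/def2-TZVP on geometries from B3LYP-D3(BJ)/def2-SVP in the gas phase and every barrier as measured from the separated molecules.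

On that footing, the climb comes out as a 22.6 kcal/mol barrier in electronic energy above the separated molecules at ωB97M-V/def2-TZVP//B3LYP-D3(BJ)/def2-SVP in the gas phase.

Let us go through the kinds of energy, one at a time. Adding the zero-point term, we write down a 23.4 kcal/mol barrier in electronic energy with zero-point energy above the separated molecules at ωB97M-V/def2-TZVP//B3LYP-D3(BJ)/def2-SVP in the gas phase.

The enthalpy of activation is the heat content of the saddle point minus that of the separated starting molecules, vibrational and thermal terms included. For this step we have a 22.7 kcal/mol barrier in enthalpy above the separated molecules at ωB97M-V/def2-TZVP//B3LYP-D3(BJ)/def2-SVP in the gas phase.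

Free energy is the next kind on the board, and here the calculation places a 35.7 kcal/mol barrier in free energy (harmonic, 1 atm) above the separated molecules at ωB97M-V/def2-TZVP//B3LYP-D3(BJ)/def2-SVP in the gas phase.

What about the low modes? Their other treatment brings us to a 36.2 kcal/mol barrier in free energy (low modes after Grimme, 1 atm) above the separated molecules at ωB97M-V/def2-TZVP//B3LYP-D3(BJ)/def2-SVP in the gas phase.

Then comes the standard state. For the harmonic treatment we now note a 33.8 kcal/mol barrier in free energy (harmonic, 1 M) above the separated molecules at ωB97M-V/def2-TZVP//B3LYP-D3(BJ)/def2-SVP in the gas phase. For the low-mode treatment the entry is a 34.3 kcal/mol barrier in free energy (low modes after Grimme, 1 M) above the separated molecules at ωB97M-V/def2-TZVP//B3LYP-D3(BJ)/def2-SVP in the gas phase.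

Let us keep the structures and change the method. Side by side, one set of structures, the saddle point and the minima on both sides as optimised at B3LYP-D3(BJ)/def2-SVP, gives a barrier in electronic energy above the separated molecules in the gas phase of 19.1 kcal/mol at B3LYP-D3(BJ)/def2-SVP, 24.4 kcal/mol at B3LYP/6-31G(d), 25.8 kcal/mol at M06-2X/def2-TZVP, 18.0 kcal/mol at PBE0-D3(BJ)/def2-SVP and 22.6 kcal/mol at ωB97M-V/def2-TZVP.

Now we take each of three methods against the one that made the geometries. Set against B3LYP-D3(BJ)/def2-SVP, B3LYP/6-31G(d)//B3LYP-D3(BJ)/def2-SVP raises the barrier, counted from the separated molecules, by 5.3 kcal/mol; both barriers are in electronic energy in the gas phase. Next, set against B3LYP-D3(BJ)/def2-SVP, M06-2X/def2-TZVP//B3LYP-D3(BJ)/def2-SVP raises the barrier, counted from the separated molecules, by 6.7 kcal/mol; both barriers are in electronic energy in the gas phase. And for the third, set against B3LYP-D3(BJ)/def2-SVP, PBE0-D3(BJ)/def2-SVP//B3LYP-D3(BJ)/def2-SVP lowers the barrier, counted from the separated molecules, by 1.1 kcal/mol; both barriers are in electronic energy in the gas phase.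

Last among the variations comes the medium, with two continuum treatments for each of two solvents. We begin with acetonitrile: going from the gas phase to a conductor-like polarizable continuum model of acetonitrile at B3LYP-D3(BJ)/def2-SVP, in electronic energy, raises the barrier, counted from the separated molecules, by 1.7 kcal/mol. In its second treatment, going from the gas phase to the SMD (solvation model based on density) continuum model of acetonitrile at B3LYP-D3(BJ)/def2-SVP, in electronic energy, moves the barrier, counted from the separated molecules, by 0.2 kcal/mol: the two values count as about the same.

We turn to toluene: going from the gas phase to a conductor-like polarizable continuum model of toluene at B3LYP-D3(BJ)/def2-SVP, in electronic energy, moves the barrier, counted from the separated molecules, by 0.9 kcal/mol: the two values count as about the same. In its second treatment, going from the gas phase to the SMD (solvation model based on density) continuum model of toluene at B3LYP-D3(BJ)/def2-SVP, in electronic energy, lowers the barrier, counted from the separated molecules, by 1.3 kcal/mol.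

Where does the step lead?

The path closes with a reaction energy of -23.2 kcal/mol in electronic energy between the minima at the two ends of the path at B3LYP-D3(BJ)/def2-SVP in the gas phase.

The path also shows a reaction energy of -27.1 kcal/mol in electronic energy between the minima at the two ends of the path at ωB97M-V/def2-TZVP//B3LYP-D3(BJ)/def2-SVP in the gas phase.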